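`c1c[n:1][c:6]([N:2]=[N+:8]=[N-:7])o1>>c1c[n:1]2[n:7][n:8][n:2][c:6]2o1`

`CC(=O)c1co[c:6]([N:2]=[N+:8]=[N-:7])[n:1]1>>CC(=O)c1co[c:6]2[n:2][n:8][n:7][n:1]12`

The two reactions drawn here belong to one class: read from left to right, each is an azide-tetrazole ring closure.

What stays the same in both the hydrogen member and the acetyl member: the core is an oxazole, a five-membered ring of one oxygen, one nitrogen and three carbons. An azide hangs on the ring carbon between the oxygen and the nitrogen. That carbon is C6 and the ring nitrogen is N1. The azide chain starts at N2 on C6, runs through N8 with its formal plus charge and ends at N7 with its formal minus charge. The one new bond is N1-N7, joining the ring nitrogen to the azide's terminal nitrogen. No bond breaks in the drawing. Writing the product with alternating bonds, C6-N1 and N2-N8 each drop to a single bond and C6-N2 rises to a double bond, and the formal charges are gone. The one group that differs sits on the ring carbon bonded to N1: a hydrogen in the hydrogen member, an acetyl group in the acetyl member. That carbon is next door to N1, an atom that gains a bond. The remaining ring carbon, bonded to the oxygen, carries a hydrogen in both. Each product is a neutral bicycle: a tetrazole ring of four nitrogens and one carbon, fused to the oxazole ring along a carbon-nitrogen bond. The acetyl member's product keeps its acetyl group on the oxazole part.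

At 1.0 kcal/mol or less a gap counts as too close to call; every barrier below is an electronic energy at B3LYP-D3(BJ)/def2-SVP; the geometries come from the gas phase for both media; the zero of both barriers is the reactant at its lowest located minimum.

In the gas phase one finds a barrier of 29.5 kcal/mol for the hydrogen member and of 30.5 kcal/mol for the acetyl member: the two lie 1.0 kcal/mol apart, too close to call.

In a conductor-like polarizable continuum model of acetonitrile the calculation gives 28.5 kcal/mol for the hydrogen member and 30.0 kcal/mol for the acetyl member; between the two lies a gap of 1.5 kcal/mol, the hydrogen member being the lower.

The hydrogen member's barrier moves by -1.0 kcal/mol from the gas phase to the conductor-like model of acetonitrile, the acetyl member's by -0.5 kcal/mol; the gap between the two, counted as the acetyl member's barrier less the hydrogen member's, changes from +1.0 kcal/mol to +1.5 kcal/mol, by 0.5 kcal/mol.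

Taking the counted pairs of the class together, 424 pairs of 368 reactions, 1.0 kcal/mol is the median size of a barrier's move and 0.3 kcal/mol that of a gap's; eight of ten gaps move by 0.5 kcal/mol or less; among the 82 pairs with a called gap in the gas phase the order is the same in the conductor-like model of acetonitrile for 59, the other way round for none and too close to call for 23; the count holds this pair too.

When a further pair of the class is taken up, the estimate of the gap in the conductor-like model of acetonitrile is the gap in the gas phase, to within 0.5 kcal/mol in eight cases of ten; a barrier by itself moves by 1.0 kcal/mol in the median, at least twice as far as a gap (0.3 kcal/mol); these numbers leave aside how near the continuum model comes to the truth.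

For this pair the gap's move is 0.5 kcal/mol: within the 0.5 kcal/mol of eight in ten; too close to call in the gas phase, the pair's order is called in the conductor-like model of acetonitrile: the hydrogen member has the lower barrier.

How often such an estimate holds was counted on some computed cases of the class; for further cases it may hold less often.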